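`CC(C)[C:2]1=[CH:6][C:9](=O)[C@@H:8]1[Si](C)(C)C>>CC(C)/[C:2]([CH:6]=[C:9]=O)=[CH:8]\[Si](C)(C)C`

`C[Si](C)(C)[C@H:8]1[C:9](=O)[CH:6]=[C:2]1c1ncco1>>C[Si](C)(C)/[CH:8]=[C:2](\c1ncco1)[CH:6]=[C:9]=O`

The two reactions shown share their class: either one, taken from left to right as drawn, is an electrocyclic ring opening of a cyclobutenone to a vinylketene.

The isopropyl member and the oxazol-2-yl member share the same core on each side of the arrow. On the left-hand side of each stands a cyclobutenone: a four-membered ring of C2, C6, C9 and C8, with a double bond between C2 and C6, a carbonyl oxygen on C9, and a trimethylsilyl group and one hydrogen on C8. On the right-hand side of each stands a vinylketene, and the four-membered ring is gone. In both reactions C9-C8 breaks. C2-C8 rises to a double bond, and the trimethylsilyl group ends up on an alkene carbon. C9-C6 rises to a double bond, which gives the ketene unit of C6, C9 and the oxygen. C6-C2 drops to a single bond, and it links the alkene to the ketene. The one group that is changed is the one on C2. The isopropyl member has an isopropyl group there, attached through its central carbon. The oxazol-2-yl member has an oxazole ring there, attached through the ring carbon between nitrogen and oxygen. On both sides of both reactions this group sits directly on C2, an atom whose bonds change.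

Lower means more negative or less positive, and a lower member is named only where the two differ by more than 1.0 kcal/mol; the four numbers rest on the structures optimised at B3LYP-D3(BJ)/def2-SVP; only the level changes; the reaction energies stay electronic and in the gas phase; a reaction energy is, for both members, the difference between the reactant and the product, each at its lowest located minimum, left-hand side subtracted from right-hand side.

At M06-2X/def2-TZVP the isopropyl member shows a reaction energy of 0.5 kcal/mol, the oxazol-2-yl member one of -1.9 kcal/mol; the difference comes to 2.4 kcal/mol, and the lower value belongs to the oxazol-2-yl member.

At ωB97M-V/def2-TZVP, 2.8 kcal/mol is computed as the reaction energy of the isopropyl member, 0.4 kcal/mol as that of the oxazol-2-yl member: the oxazol-2-yl member is lower in reaction energy by 2.4 kcal/mol.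

Run the oxazol-2-yl member's reaction forwards and the isopropyl member's backwards, on paper: the energy of that exchange is the oxazol-2-yl member's reaction energy less the isopropyl member's.

Between M06-2X/def2-TZVP and ωB97M-V/def2-TZVP the shifts in reaction energy are +2.3 kcal/mol for the isopropyl member, +2.3 kcal/mol for the oxazol-2-yl member: the difference stays at -2.4 kcal/mol, the same to the tenth.

For 350 pairs from 307 reactions of the class, a reaction energy shifts by 2.4 kcal/mol in the median, a difference by 0.3 kcal/mol (sizes only); eight in ten differences change by 0.6 kcal/mol at most; 247 pairs can be ranked at M06-2X/def2-TZVP, and at ωB97M-V/def2-TZVP the ranking is unchanged in 229, reversed in none and lost, as too close, in 18; this pair was itself counted.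

If the pair is a new one of this class, the difference at ωB97M-V/def2-TZVP can be put equal to the one at M06-2X/def2-TZVP, a rule that is off by 0.6 kcal/mol or less eight times out of ten; of the 247 ranked pairs the ranking survives in 229; one reaction energy alone shifts by 2.4 kcal/mol in the median, at least double the 0.3 kcal/mol of a difference; the counts compare one setting with the other and give no verdict on either level.

In this pair the difference is the same to the tenth at both settings, within the rule's 0.6 kcal/mol; and the oxazol-2-yl member keeps the lower reaction energy from M06-2X/def2-TZVP to ωB97M-V/def2-TZVP.

How often such an estimate holds was counted on some computed cases of the class; for further cases it may hold less often.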